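`C[C:2]#[N+:6][N-:9]c1ccccc1.OC[C:4]#[CH:5]`

Two bonds have to be made, C2-C4 and N9-C5, and the drawing breaks none, as we see once the reaction is up on the board: `C[C:2]#[N+:6][N-:9]c1ccccc1.OC[C:4]#[CH:5]>>C[c:2]1[n:6][n:9](-c2ccccc2)[cH:5][c:4]1CO`.

Let us take the left side slowly. In the larger molecule, C2 carries a methyl group and is triply bonded to N6. N6 bears the formal plus charge, N9 next to it bears the formal minus charge, and N9 also carries the phenyl ring. In the smaller molecule, C4 and C5 share a triple bond, C5 carries a hydrogen and C4 carries the hydroxymethyl group.

Now we turn to the right side. The product holds a five-membered ring with two adjacent nitrogens in it, and the methyl, phenyl and hydroxymethyl groups all stay on as its substituents. Reading round that ring, C2 is bonded to N6, N6 to N9, N9 to C5, C5 to C4, and C4 back to C2. We draw C2-N6 and C4-C5 as triple bonds on the left and as ring bonds on the right.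

As drawn, from left to right, this step is a 1,3-dipolar cycloaddition of a nitrile imine to an alkyne.

That much we can read from the structures. The height of the climb and the place of the transition state are still open, and for those we turn to the calculation.

The setting, unless another is named: electronic energy, B3LYP-D3(BJ)/def2-SVP, the gas phase, with a barrier measured from the complex of the two partners. Bond orders are Wiberg bond orders in the IAO basis. The path has a single stage.

Let us take the two pairs of atoms that must join, C2 with C4 and N9 with C5: at 3% of the stretch of the path in which the bonds change, the electronic energy at B3LYP-D3(BJ)/def2-SVP in the gas phase is 5.6 kcal/mol above the complex of the two partners, with C2-C4 at 2.62 Å (bond order 0.07), N9-C5 at 2.59 Å (0.08).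

Where does the transition state lie? The transition state lies at 22% of the stretch of the path in which the bonds change.

How high does it stand? The calculation gives a 7.8 kcal/mol barrier in electronic energy above the complex of the two partners at B3LYP-D3(BJ)/def2-SVP in the gas phase. Beside it stands a 9.9 kcal/mol barrier in electronic energy above the complex of the two partners at ωB97M-V/def2-TZVP//B3LYP-D3(BJ)/def2-SVP in the gas phase.

Early or late, then? Early or late is judged here by the bond orders: on average the two forming bonds have come 16% of their way at the transition state (early under 40%, late over 60%), which makes it early; the place on the way, in per cent of the stretch, is a second measure.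

We go on along the path and look again at C2 and C4, and at N9 and C5: at 25% of the stretch of the path in which the bonds change, the electronic energy at B3LYP-D3(BJ)/def2-SVP in the gas phase is 7.7 kcal/mol above the complex of the two partners, with C2-C4 at 2.30 Å (bond order 0.25), N9-C5 at 2.38 Å (0.22). At 25% of that stretch the path is not yet at its end: the energy there lies 111.2 kcal/mol above the minimum at the product end of the path. The step as a whole comes out with a reaction energy that comes to -103.5 kcal/mol in electronic energy between the minima at the two ends of the path at B3LYP-D3(BJ)/def2-SVP in the gas phase.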